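In `C/[C:8](CC#N)=[S+:2]\[O-:7]`, C8 carries a methyl group and a cyanomethyl group and is joined by a double bond to S2, and S2 in turn carries O7; as drawn, S2 bears a formal positive charge and O7 a formal negative one. In `CC(=O)[C:6]#[CH:9]`, C6 carries an acetyl group and is joined by a triple bond to C9, the terminal carbon, which bears a hydrogen. The product as drawn is `CC(=O)[C:6]1=[CH:9][C@:8](C)(CC#N)[S:2][O:7]1`.

Reading the two sides against each other shows what the step has to do. C8-C9 forms and O7-C6 forms, so the hydrogen-bearing end of the triple bond joins C8, while the acetyl-bearing end joins O7. Two new bonds thus link the partners. The carbon-sulfur double bond and the carbon-carbon triple bond each lose one bond in the drawing: C8-S2 drops to a single bond and C9-C6 drops to a double bond. The product is a five-membered ring, running from O7 through C6, C9, C8 and S2 and back to O7. C8 there bears methyl, cyanomethyl, C9 and S2, and the product is drawn as a single stereoisomer at that centre. The hydrogen on C9 stays in place. The acetyl group remains on C6, next to O7 in the ring, and the cyano group at the end of the cyanomethyl arm appears unchanged on both sides. The product as drawn carries no formal charge.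

At the saddle point the reacting atoms form a ring of five atoms: C8, S2, O7, C6 and C9. How high is the barrier to reach it?

No structure was relaxed in a solvent: each number there rests on single points at the gas-phase geometries and is set against the gas phase; energies are electronic, at B3LYP-D3(BJ)/def2-SVP, the barrier counted from the complex of the two partners; 0.5 kcal/mol or less counts as about the same. The calculation gives this step a barrier of 18.5 kcal/mol in the gas phase. With the conductor-like model, acetonitrile raises the barrier by 0.3 kcal/mol; toluene raises it by 0.3 kcal/mol: both count as about the same as in the gas phase. With SMD, acetonitrile lowers the barrier by 0.1 kcal/mol; toluene leaves it unchanged to the tenth of a kcal/mol: both count as about the same as in the gas phase. Which of the two continuum models is used, the conductor-like one or SMD, moves the barrier by no more than 0.5 kcal/mol for either solvent. Charges are IAO charges. The labelled atoms are C8, S2 and O7 of `C/[C:8](CC#N)=[S+:2]\[O-:7]` and C6 and C9 of `[CH:9]#[C:6]C(C)=O`; at them C8-C9 forms, O7-C6 forms, C8-S2 drops to a single bond and C9-C6 drops to a double bond, while S2-O7 is drawn single on both sides. At the transition state the labelled atoms bear 0.41 e less charge, signs aside, than at the reactant end of the path. Take 100 steps computed alike whose labelled atoms bear over 0.10 e less charge, signs aside, at the transition state: acetonitrile in the conductor-like model lowers the barrier in 31 of them, leaves it about the same in 36 and raises it in 33; this step is among the 36 with about the same barrier; in SMD acetonitrile leaves this step's barrier about the same. On the same geometries the more reliable ωB97M-V/def2-TZVP gives this step a gas-phase barrier of 26.3 kcal/mol.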